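`CO[C:6]1=[CH:9][C@@H:7]2[C:8](=O)[O:1][C@H:11]1[C:3](SC)=[C:2]2C>>CO[c:6]1[cH:9][cH:7][c:2](C)[c:3](SC)[cH:11]1.O=[C:8]=[O:1]`

`CS[C:3]1=[C:2](C)[C@@H:7]2[C:8](=O)[O:1][C@H:11]1[C:6](C(F)(F)F)=[CH:9]2>>O=[C:8]=[O:1].CS[c:3]1[cH:11][c:6](C(F)(F)F)[cH:9][cH:7][c:2]1C`

Taken from left to right as drawn, the one reaction is a retro-Diels-Alder loss of carbon dioxide from the bicyclic adduct of a 2-pyrone and an alkyne and so is the other.

The methoxy member and the trifluoromethyl member differ at one place: C6 carries a methoxy group in the methoxy member and a trifluoromethyl group in the trifluoromethyl member. On the left-hand side of each reaction stands one bicyclic molecule, whose bridgehead carbons C7 and C11 are joined by three bridges: C9 and C6 with a double bond between them, C2 and C3 with a double bond between them, and a lactone link in which the carbonyl carbon C8 is bonded to C7 and O1 is bonded to C11. On the right-hand side stand two molecules: a benzene ring made up of C6, C9, C7, C2, C3 and C11, and carbon dioxide, made up of C8, O1 and the carbonyl oxygen. Two bonds are gone: C7-C8 breaks and C11-O1 breaks. The right-hand side has no bond between atoms that are unbonded on the left-hand side. C7-C9, C7-C2, C6-C11 and C11-C3, single on the left-hand side, gain double-bond character as bonds of the benzene ring. C9-C6 and C2-C3, drawn double on the left-hand side, are bonds of that ring on the right-hand side. O1-C8 rises to a double bond. The changed group sits on C6 on each side, next to C11, one end of the C11-O1 bond, and two bonds from C7, through C9.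

Two reaction energies within 1.0 kcal/mol of each other are too close to call; otherwise the more negative one is named as the lower; neither the level nor the medium changes: each number is a reaction energy at B3LYP-D3(BJ)/def2-SVP in the gas phase; reactants and products keep the structures optimised at B3LYP-D3(BJ)/def2-SVP, where their harmonic frequencies are computed as well; right-hand side less left-hand side, taken between the separate, relaxed molecules of the two sides: that is either member's reaction energy; the conditions behind a free energy are an ideal gas at 1 atm for each molecule, and 298.15 K; where one molecule becomes two, vibration is traded for the free motion of a further molecule, and the entropy so gained puts the reaction energy in free energy below the electronic one.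

The reaction energies in electronic energy are -42.7 kcal/mol (the methoxy member) and -44.9 kcal/mol (the trifluoromethyl member): a difference of 2.2 kcal/mol, and the trifluoromethyl member lies lower.

The methoxy member's reaction energy in free energy amounts to -55.9 kcal/mol, the trifluoromethyl member's to -58.8 kcal/mol; the two differ by 2.9 kcal/mol, with the trifluoromethyl member the lower.

Subtracting the methoxy member's reaction energy from the trifluoromethyl member's gives the energy of a formal exchange: the trifluoromethyl member's reaction forwards, the methoxy member's backwards.

From electronic energy to free energy, -13.2 kcal/mol is the shift of the methoxy member's reaction energy and -13.9 kcal/mol that of the trifluoromethyl member's; the difference between the two changes by 0.7 kcal/mol, from -2.2 kcal/mol to -2.9 kcal/mol.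

In this class, where 326 pairs of 245 reactions are counted, one reaction energy shifts by 13.4 kcal/mol and a pair's difference by 0.4 kcal/mol (median sizes); in eight pairs out of ten the difference changes by 0.8 kcal/mol at most; of 247 pairs with a lower member in electronic energy, that member is still the lower in free energy in 213, the other one in none, and the call is too close in 34; this pair was itself counted.

If the pair is a new one of this class, take the difference as it stands in electronic energy and use that value in free energy: eight pairs out of ten stay within 0.8 kcal/mol; of the 247 ranked pairs the ranking survives in 213; the 0.4 kcal/mol of a difference compares with 13.4 kcal/mol for a reaction energy on its own: at least double; the accuracy of the harmonic treatment is not what these counts test.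

This pair's own difference changes by 0.7 kcal/mol between the two settings, within the rule's 0.8 kcal/mol; the trifluoromethyl member stays the lower member, in electronic energy and in free energy.

How often such an estimate holds was counted on some computed cases of the class; for further cases it may hold less often.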